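`COC(=O)c1ccc([C:3]2=[CH:6][C@@H:1]([SiH3:5])[CH:4]=[CH:8]2)cc1`

Two groups stand on the five-membered carbon ring of this reactant: a silyl group, whose silicon is Si5, on C1, and a benzene ring on C3, which carries a methyl ester group at the position para to the cyclopentadiene ring. The reaction as drawn is `COC(=O)c1ccc([C:3]2=[CH:6][C@@H:1]([SiH3:5])[CH:4]=[CH:8]2)cc1>>COC(=O)c1ccc([C:3]2=[CH:8][C@H:4]([SiH3:5])[CH:1]=[CH:6]2)cc1`. The step drawn here, read from left to right, is a [1,5]-sigmatropic shift of a silyl group around a cyclopentadiene ring. Read around the ring of the reactant, the atoms run C1, C6, C3, C8, C4 and back to C1. C1 is the one ring carbon that carries no double bond: its four single bonds go to Si5, a hydrogen, C6 and C4, and it is a stereocentre as drawn. The two ring double bonds are C3-C6 and C4-C8. C6, C4 and C8 each bear one hydrogen, and C3 bears none, its remaining bond going to the benzene ring. Si5 itself carries three hydrogens and keeps them through the step. C1 and C4 are ring neighbours, and the ring bond between them is single on both sides of the arrow. In the step, Si5-C1 breaks and Si5-C4 forms. In the same step, C1-C6 rises to a double bond and C8-C3 rises to a double bond, while C4-C8 drops to a single bond and C3-C6 drops to a single bond. No bond of the benzene ring or of the ester group changes. New in the product is C4 as the stereocentre of the ring, bearing the silyl group and a hydrogen. Geometries from B3LYP-D3(BJ)/def2-SVP; on them electronic energies in the gas phase, barriers from the reactant at its lowest located minimum. The barrier of this step: 14.7 kcal/mol at B3LYP/def2-SVP; 14.3 kcal/mol at B3LYP-D3(BJ)/def2-SVP; the move, -0.4 kcal/mol. Over 212 steps of the class, computed alike, that change has a median of -0.4 kcal/mol; its middle eight tenths run from -1.1 kcal/mol to +0.4 kcal/mol: this step lies inside that span. Between B3LYP/def2-SVP and B3LYP-D3(BJ)/def2-SVP the class's median move is small, -0.4 kcal/mol: on a next step of this class computed alike it is the allowance that counts: 0.8 kcal/mol around the barrier at B3LYP/def2-SVP with the median added, as in eight of ten or more of these steps. On this step itself 14.7 kcal/mol with the median added gives 14.3 kcal/mol, 0.0 kcal/mol from the 14.3 kcal/mol at B3LYP-D3(BJ)/def2-SVP: within that allowance.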